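Two bonds have to be made in `CC(C)/[CH:1]=[S+:9]/[O-:4].Clc1cccc([CH:5]=[CH2:2])c1>>CC(C)[C@H:1]1[S:9][O:4][C@H:5](c2cccc(Cl)c2)[CH2:2]1`: C1-C2 and O4-C5. The step drawn here, read from left to right, is a 1,3-dipolar cycloaddition of a sulfine (a thiocarbonyl oxide) to an alkene. The sulfine `CC(C)/[CH:1]=[S+:9]/[O-:4]` supplies a chain of three atoms, C1, S9 and O4. C1 bears one hydrogen and an isopropyl group and is joined by a double bond to S9, which carries the formal positive charge. O4 is singly bonded to S9 and carries the formal negative charge. The drawing places the isopropyl group and O4 trans across the double bond. The alkene `[CH2:2]=[CH:5]c1cccc(Cl)c1` supplies two atoms. C2 is a methylene end with two hydrogens, and C5 bears one hydrogen and an aromatic ring with a chlorine atom meta to the vinyl group. The carbon end of the chain, C1, pairs with the methylene end C2, and the oxygen end, O4, pairs with C5, the carbon that bears the aromatic ring. No bond is drawn as breaking outright: C1-S9 drops to a single bond, C2-C5 drops to a single bond, and S9-O4 is drawn single on both sides of the arrow. The transition state is exo, and at this saddle point the reacting atoms form a ring of five atoms. The product is a saturated five-membered ring of three carbons, one sulfur and one oxygen, and its drawing carries no formal charges. In it C1 bears the isopropyl group, C5 bears the chlorophenyl ring, and both are drawn as stereocentres. Counted from the separated molecules: electronic energies, gas phase, geometries from B3LYP-D3(BJ)/def2-SVP throughout. 5.9 kcal/mol at B3LYP-D3(BJ)/def2-SVP, 17.5 kcal/mol at ωB97M-V/def2-TZVP: this step's barrier moves by +11.6 kcal/mol between the two. Of its class 423 steps are computed alike: for them that move has a median of +11.7 kcal/mol, and eight of ten lie between +10.7 kcal/mol and +12.6 kcal/mol: this step lies inside that span. For a next step of this class computed alike: add the class's median to the barrier at B3LYP-D3(BJ)/def2-SVP and allow for 1.0 kcal/mol: so near the sum came to the barrier at ωB97M-V/def2-TZVP in eight of ten or more of these steps. Held against this step: the sum, 17.6 kcal/mol, lies 0.1 kcal/mol from the barrier at ωB97M-V/def2-TZVP, 17.5 kcal/mol: inside the allowance.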